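`O=c1o[cH:3][cH:6][cH:5][cH:8]1.C1CC1[CH:9]=[CH2:1]>>O=C1O[C@@H:3]2[CH:6]=[CH:5][C@H:8]1[C@@H:9](C1CC1)[CH2:1]2`

`O=c1o[cH:3][cH:6][cH:5][cH:8]1.CN(C)C(=O)[CH:9]=[CH2:1]>>CN(C)C(=O)[C@H:9]1[C@@H:8]2C(=O)O[C@@H:3]([CH:6]=[CH:5]2)[CH2:1]1`

The pair shown is made of two reactions of a single class: from left to right as drawn, a Diels-Alder reaction of a 2-pyrone with an alkene each time.

A single group separates the two reactions: the cyclopropyl member has a cyclopropyl ring where the dimethylcarbamoyl member has a dimethylcarbamoyl group, bonded through its carbonyl carbon. On the left-hand side of each reaction stand two molecules: the pyrone, a six-membered ring made up of the ring oxygen, the carbonyl carbon, C3, C6, C5 and C8, and an alkene whose double bond joins C9 to the methylene end C1. On the right-hand side stands one bicyclic molecule. In both members it has two bonds that the left-hand side lacks, C8-C9 and C3-C1, and these close a six-membered ring of C3, C6, C5, C8, C9 and C1. C9-C1 drops to a single bond, C6-C3 and C8-C5 each drop to a single bond, and C5-C6 rises to a double bond. The varied group sits directly on C9, itself an atom whose bonds change. On the left-hand side C9 is the alkene carbon bonded to C1; on the right-hand side it is a ring carbon bonded to C8 and C1, and the group stays attached to it.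

Only the medium changes; the reaction energies stay electronic and at B3LYP-D3(BJ)/def2-SVP; both reaction energies are defined alike: the difference between the separate, relaxed molecules of the two sides, with the left-hand side subtracted; reactants and products keep their gas-phase structures, and the solvent model is applied to these in a single-point calculation; which member has the lower, that is the more negative, reaction energy is said only for differences above 1.0 kcal/mol.

Taken in the gas phase, the reaction energy is -25.6 kcal/mol in the cyclopropyl member's case and -27.5 kcal/mol in the dimethylcarbamoyl member's: a difference of 1.9 kcal/mol, and the dimethylcarbamoyl member lies lower.

In a conductor-like polarizable continuum model of toluene the cyclopropyl member shows a reaction energy of -25.1 kcal/mol, the dimethylcarbamoyl member one of -26.8 kcal/mol: the dimethylcarbamoyl member is lower in reaction energy by 1.7 kcal/mol.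

The difference, the dimethylcarbamoyl member's reaction energy less the cyclopropyl member's, is itself a reaction energy: that of a formal exchange, the dimethylcarbamoyl member's reaction run forwards and the cyclopropyl member's run backwards.

As the medium changes, the cyclopropyl member's reaction energy shifts by +0.5 kcal/mol, the dimethylcarbamoyl member's by +0.7 kcal/mol; with its sign, the difference is -1.9 kcal/mol before and -1.7 kcal/mol after the change, 0.2 kcal/mol apart.

For 178 pairs from 125 reactions of the class, a reaction energy shifts by 0.5 kcal/mol in the median, a difference by 0.2 kcal/mol (sizes only); eight in ten differences change by 0.4 kcal/mol at most; a lower member is named in the gas phase in 124 pairs; in the conductor-like model of toluene that member stays lower in 120, gives way in none, and the call is too close in 4; that count includes this pair.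

In the case of one more pair from this class, no correction is applied: the difference in the gas phase is taken over in the conductor-like model of toluene, and eight times out of ten that misses by 0.4 kcal/mol or less; in 120 of the 124 ranked pairs the lower member stays the same; the 0.2 kcal/mol of a difference compares with 0.5 kcal/mol for a reaction energy on its own: at least double; the counts compare one setting with the other and give no verdict on the continuum model.

In this pair the difference changes by 0.2 kcal/mol, within the rule's 0.4 kcal/mol; the ranking is the same both times: the dimethylcarbamoyl member lies lower in the gas phase and in the conductor-like model of toluene.

How often such an estimate holds was counted on some computed cases of the class; for further cases it may hold less often.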